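`C[N+:3]([B-:4](F)(F)[CH2:7][C:8](C(F)(F)F)=[CH2:6])=[CH2:1]`

Six atoms make up the ring in which the bonds change: C1, N3, B4, C7, C8 and C6. The reaction as drawn is `C[N+:3]([B-:4](F)(F)[CH2:7][C:8](C(F)(F)F)=[CH2:6])=[CH2:1]>>C[N:3]([B:4](F)F)[CH2:1][CH2:6][C:8](C(F)(F)F)=[CH2:7]`. As drawn, from left to right, this step is a transfer of the allyl group from boron to the imine carbon within the adduct of an allylborane with an imine, over a ring of six, giving an aminoborane.

In the reactant, N3 carries a methyl group, is doubly bonded to the methylene carbon C1 and bears a formal positive charge. Its neighbour B4 carries two fluorine atoms and a formal negative charge. B4 is also bonded to C7, and C7 to C8, which holds the trifluoromethyl group and a double bond to the methylene end C6. Reading across to the product, C6-C1 forms and C7-B4 breaks. In the same step, N3-C1 drops to a single bond, C6-C8 drops to a single bond and C8-C7 rises to a double bond. The trifluoromethyl group stays on C8, and B4 keeps both fluorine atoms and its link to N3. The drawing leaves several questions open. How long are the two reacting bonds at the saddle point? How far has each of them come there? What happens to the charge on the carbons that become joined? How high is the climb, and where does it end?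

The calculation finds a chair for the ring at the transition state, with a single imaginary frequency of 383i cm-1. The saddle point has 2.12 Å for C6-C1 and 1.83 Å for C7-B4 at the transition state. The lengths to set beside these are C6-C1 measuring 1.55 Å at the product end of the path and C7-B4 measuring 1.64 Å at the reactant end of the path.

Throughout, by bond order is meant the Wiberg bond order in the IAO basis, by charge the IAO charge, at B3LYP-D3(BJ)/def2-SVP. C6-C1 has covered 42% of the way to its product bond order at the transition state, and C7-B4 has covered 33% of the way to its product bond order. In the allyl part, the structure shows a bond order of 1.29 for C8-C7 and a bond order of 1.46 for C6-C8. On the other side of the ring sit a bond order of 1.44 for N3-C1 and a bond order of 0.86 for B4-N3. Where does this structure lie between reactant and product? On average the two forming and breaking bonds stand at 38% of their change in bond order, with a synchronicity of 0.89 at the transition state. This is an early transition state, and the path runs in one stage.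

The imine carbon appears as C1 with a charge of -0.05 e at the reactant end of the path, and then as C1 with a charge of -0.10 e at the transition state. The other end of the new bond appears as C6 with a charge of -0.31 e at the reactant end of the path, and then as C6 with a charge of -0.30 e at the transition state.

That leaves the energies. Unless something else is named, an energy here is a free energy (low modes after Grimme, 1 atm) at ωB97M-V/def2-TZVP on geometries from B3LYP-D3(BJ)/def2-SVP in the gas phase and a barrier is counted from the reactant at its lowest located minimum. Crossing the saddle point costs a 14.3 kcal/mol barrier at ωB97M-V/def2-TZVP//B3LYP-D3(BJ)/def2-SVP in the gas phase, in free energy (low modes after Grimme, 1 atm), above the reactant at its lowest located minimum. The step then closes with a reaction energy of -20.5 kcal/mol at ωB97M-V/def2-TZVP//B3LYP-D3(BJ)/def2-SVP in the gas phase, in free energy (low modes after Grimme, 1 atm), between the reactant and the product, each at its lowest located minimum.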